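`C[CH:5]=[O:8].C=[CH:9][NH:2]N`

Student: When acetaldehyde meets the vinyl hydrazine, what happens inside that small ring, and in what sequence?

Tutor: Start with the ring itself. The reacting atoms are C5, O8, C9 and N2, and at the transition state they form a ring of four atoms. C5 and O8 are the carbonyl carbon and oxygen of `C[CH:5]=[O:8]`. N2 and C9 are neighbours in `C=[CH:9][NH:2]N`: N2 carries the second nitrogen, and C9 is the inner carbon of the vinyl group. Now compare with the product, `C=[CH:9][O:8][CH:5](C)[NH:2]N`. C5-N2 forms, O8-C9 forms, and N2-C9 breaks. The carbonyl bond C5-O8 drops to a single bond. Read as a whole, the aldehyde has slipped between N2 and C9, and the vinyl group has passed from nitrogen to oxygen.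

That leaves several things open, and the drawings alone leave them open. Where on the path does the transition state lie? How high is it? Do the two new bonds close in one motion, or one after the other? Let us walk from the reactant end to the product end and look.

Two conventions come before any number. For the energies, energies are given in electronic energy at B3LYP-D3(BJ)/def2-SVP in the gas phase, unless something else is named, and a barrier is counted from the complex of the two partners. For the bonds, bond orders are Wiberg bond orders in the IAO basis.

The place to stop on the way is the top of the profile, and as to where it sits, the transition state comes at 60% of the stretch of the path in which the bonds change. Look there at all three ring bonds side by side, the two that are closing and the one that is opening: 60% into the stretch of the path in which the bonds change, the electronic energy at B3LYP-D3(BJ)/def2-SVP in the gas phase stands at 56.6 kcal/mol above the complex of the two partners; C5-N2 is 1.52 Å long (bond order 0.86), O8-C9 is 1.73 Å long (0.53), N2-C9 is 1.63 Å long (0.72).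

This gives the height you asked about. The path's own level yields a barrier in electronic energy above the complex of the two partners at B3LYP-D3(BJ)/def2-SVP in the gas phase that comes to 56.6 kcal/mol. A second energy evaluation on the same geometries leads to a barrier in electronic energy above the complex of the two partners at ωB97M-V/def2-TZVP//B3LYP-D3(BJ)/def2-SVP in the gas phase that comes to 53.0 kcal/mol.

Next comes your question about sequence. Take the two new bonds as a pair, the one to nitrogen and the one to oxygen. For this pair, along the path O8-C9 lags behind C5-N2. The bond to nitrogen can also be set against the old bond that opens, and there along the path C5-N2 changes before N2-C9. You may also ask whether the path pauses anywhere between these events; the path has a single stage.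

What remains is the product end of the stretch. Keep your eye on the same three bonds, and on the distance between N2 and C9 in particular, now that the vinyl group belongs to oxygen: 99% into the stretch of the path in which the bonds change, the electronic energy at B3LYP-D3(BJ)/def2-SVP in the gas phase stands at 20.9 kcal/mol above the complex of the two partners; C5-N2 is 1.43 Å long (bond order 1.02), O8-C9 is 1.40 Å long (0.98), N2-C9 is 2.18 Å long (0.10).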